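`COC(=O)[C:1](C)=[N+:8]=[N-:6].COC(=O)OC[C:4]#[CH:9]`

Note to self: what does "the barrier" mean for this one step? C1 carries a methyl group and a methyl ester group, with N8 and N6 on it as the diazo unit. C9 is the terminal alkyne carbon with its hydrogen, and C4 carries a methylene group with the methyl carbonate on it. The reaction as drawn: `COC(=O)[C:1](C)=[N+:8]=[N-:6].COC(=O)OC[C:4]#[CH:9]>>COC(=O)OC[C:4]1=[CH:9][C@@:1](C)(C(=O)OC)[N:8]=[N:6]1`

The step drawn here, read from left to right, is a 1,3-dipolar cycloaddition of a diazo compound to an alkyne.

Two bonds form, C1-C9 and N6-C4. That closes a ring of five atoms, and C1-N8 drops to a single bond and C4-C9 to a double bond.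

The forecaster reasoned that the ester on C1 would make the dipole less nucleophilic, which would raise the barrier. The forecaster judged the alkyne unactivated. It expected only a mild inductive pull from the carbonate. One would expect a barrier typical of an ester-stabilised diazo compound adding to an unactivated terminal alkyne. The forecaster reasoned that the step would trade the alkyne pi bond and the dipole for two new bonds and a ring nitrogen-nitrogen double bond, which should make it strongly downhill. It expected the quaternary centre on C1 and the stabilised dipole to temper the energy released.

Everything below goes by one convention: unless the sentence names something else, read every energy as electronic energy at ωB97M-V/def2-TZVP on geometries from B3LYP-D3(BJ)/def2-SVP in the gas phase and every barrier as measured from the separated molecules. The calculation gives a barrier of 15.5 kcal/mol at ωB97M-V/def2-TZVP//B3LYP-D3(BJ)/def2-SVP in the gas phase, in electronic energy, above the separated molecules. Turning to that height, the blind forecast of 24.0 kcal/mol for the barrier in electronic energy above the separated molecules at ωB97M-V/def2-TZVP//B3LYP-D3(BJ)/def2-SVP in the gas phase was 8.5 kcal/mol too high.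

The two partners also sit together as a complex, which gives the count a second zero. From there the saddle point has a barrier of 21.8 kcal/mol at ωB97M-V/def2-TZVP//B3LYP-D3(BJ)/def2-SVP in the gas phase, in electronic energy, above the complex of the two partners. Comparing the two zeros, counted from the complex of the two partners the barrier in electronic energy at B3LYP-D3(BJ)/def2-SVP in the gas phase is 9.1 kcal/mol higher than counted from the separated molecules. Keep basis-set superposition in mind: with a double-zeta basis, partners that sit close use each other's basis functions, so the complex and the saddle point both come out a few kcal/mol too low relative to the separated molecules.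

Now the level, with the structures held fixed. One set of structures, the saddle point and the minima on both sides as optimised at B3LYP-D3(BJ)/def2-SVP, gives a barrier in electronic energy above the separated molecules in the gas phase of 11.1 kcal/mol at B3LYP-D3(BJ)/def2-SVP, 18.8 kcal/mol at B3LYP/6-31G(d), 15.1 kcal/mol at B3LYP-D3(BJ)/def2-TZVP, 10.4 kcal/mol at PBE0-D3(BJ)/def2-SVP and 15.5 kcal/mol at ωB97M-V/def2-TZVP. Against the geometry's own level, going from B3LYP-D3(BJ)/def2-SVP to B3LYP/6-31G(d)//B3LYP-D3(BJ)/def2-SVP, in electronic energy in the gas phase, raises the barrier, counted from the separated molecules, by 7.7 kcal/mol. Next, going from B3LYP-D3(BJ)/def2-SVP to B3LYP-D3(BJ)/def2-TZVP//B3LYP-D3(BJ)/def2-SVP, in electronic energy in the gas phase, raises the barrier, counted from the separated molecules, by 4.0 kcal/mol. And for the third comparison, going from B3LYP-D3(BJ)/def2-SVP to PBE0-D3(BJ)/def2-SVP//B3LYP-D3(BJ)/def2-SVP, in electronic energy in the gas phase, moves the barrier, counted from the separated molecules, by 0.7 kcal/mol: the two values count as about the same.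

Continuum solvent comes at the end of the list. Going from the gas phase to a conductor-like polarizable continuum model of acetonitrile at B3LYP-D3(BJ)/def2-SVP, in electronic energy, raises the barrier, counted from the separated molecules, by 2.9 kcal/mol, and going from the gas phase to the SMD (solvation model based on density) continuum model of acetonitrile at B3LYP-D3(BJ)/def2-SVP, in electronic energy, raises the barrier, counted from the separated molecules, by 2.4 kcal/mol. In the same way, going from the gas phase to a conductor-like polarizable continuum model of toluene at B3LYP-D3(BJ)/def2-SVP, in electronic energy, raises the barrier, counted from the separated molecules, by 1.6 kcal/mol, and going from the gas phase to the SMD (solvation model based on density) continuum model of toluene at B3LYP-D3(BJ)/def2-SVP, in electronic energy, raises the barrier, counted from the separated molecules, by 1.4 kcal/mol.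

Now where the step leads. The step ends with a reaction energy of -51.7 kcal/mol at ωB97M-V/def2-TZVP//B3LYP-D3(BJ)/def2-SVP in the gas phase, in electronic energy, between the separate, relaxed molecules of the two sides. The path has a reaction energy of -45.2 kcal/mol at ωB97M-V/def2-TZVP//B3LYP-D3(BJ)/def2-SVP in the gas phase, in electronic energy, between the minima at the two ends of the path. The path also shows a reaction energy of -39.2 kcal/mol at B3LYP-D3(BJ)/def2-SVP in the gas phase, in electronic energy, between the minima at the two ends of the path. The blind forecast of -38.0 kcal/mol for the reaction energy in electronic energy between the separate, relaxed molecules of the two sides at ωB97M-V/def2-TZVP//B3LYP-D3(BJ)/def2-SVP in the gas phase was 13.7 kcal/mol too high.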